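`C[B:4](C)[C@H:1]1[CH:2]=[CH:7][CH:6]=[C:3]1C1CC1`

Start with the groups on the reacting atoms, as drawn: a dimethylboryl group sits on C1 and a cyclopropyl group on the adjacent ring carbon, C3, in `C[B:4](C)[C@H:1]1[CH:2]=[CH:7][CH:6]=[C:3]1C1CC1>>C[B:4](C)[C@@:3]1(C2CC2)[CH:1]=[CH:2][CH:7]=[CH:6]1`. The step drawn here, read from left to right, is a [1,5]-sigmatropic shift of a boryl group around a cyclopentadiene ring.

The reactant is built on a five-membered carbon ring, running round as C1, C2, C7, C6, C3 and back to C1. C1 is the one saturated ring carbon: it carries one hydrogen, the boron B4 and its ring neighbours C2 and C3, and as drawn it is a stereocentre. B4 carries two methyl groups and C1, and the boron has no formal charge. The ring's two double bonds are C7-C2 and C3-C6, linked through C6-C7, a single bond as drawn. C3 carries the cyclopropyl group and no hydrogen; C2, C7 and C6 carry one hydrogen each.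

Now the changes. B4-C1 breaks and B4-C3 forms in the same step. C1 and C3 are directly bonded, so the boron changes to the neighbouring ring carbon. In the ring, C1-C2 rises to a double bond and C6-C7 rises to a double bond; C3-C6 drops to a single bond and C7-C2 drops to a single bond. The methyl groups, the cyclopropyl group and every hydrogen stay on the atoms that carry them in the reactant, and both rings stay closed.

In the product `C[B:4](C)[C:3]1(C2CC2)[CH:1]=[CH:2][CH:7]=[CH:6]1`, C3 is the saturated ring carbon, bearing B4 and the cyclopropyl group, and the new ring double bonds are C1-C2 and C6-C7.

Barriers from the reactant at its lowest located minimum, in electronic energy, in the gas phase, on geometries optimised at B3LYP-D3(BJ)/def2-SVP. This step's barrier is 9.7 kcal/mol at B3LYP-D3(BJ)/def2-SVP and 8.4 kcal/mol at ωB97M-V/def2-TZVP: it moves by -1.3 kcal/mol. Over 44 steps of the class, computed alike, that change has a median of -1.2 kcal/mol; its middle eight tenths run from -2.3 kcal/mol to -0.5 kcal/mol: this step lies inside that span. In eight of ten or more of these steps the class's median, added to the barrier at B3LYP-D3(BJ)/def2-SVP, gave the barrier at ωB97M-V/def2-TZVP to within 1.1 kcal/mol: on a next step of the class computed alike allow for that much. On this step itself 9.7 kcal/mol with the median added gives 8.5 kcal/mol, 0.1 kcal/mol from the 8.4 kcal/mol at ωB97M-V/def2-TZVP: within that allowance; with nothing added the two barriers lie 1.3 kcal/mol apart; this step is one of the 44 steps counted.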